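Student: If I only have the two drawn structures in front of me, how high a barrier and what kind of saddle point does this hydrogen shift have?

A good way to answer is to follow somebody who tried exactly that, and then to set the computed values beside each of the attempts. The forecaster pictured, on seeing the structures, a hydrogen that would leave as a hydride while an oxygen moves the other way. The forecaster reasoned that the four reacting atoms would have to close a tight and poorly aligned ring. It reasoned that no catalyst assists and no proton is removed, so the climb should be very costly. The forecaster argued that the amino and hydroxyl groups on the accepting carbon would feed lone-pair density into the carbonyl group, so that this carbon should be a reluctant taker of hydride. The forecaster thought that the hydrogen of a plain methyl aldehyde would have no special activation. It reasoned further that the product would not be strongly stabilised, so that the driving force should do little for the barrier. For the geometry, the forecaster assumed that a hydrogen passing between two carbonyl carbons would sit roughly midway. The forecaster inferred that both of its bonds should be clearly stretched and that the saddle point should lie in the middle of the path.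

Now let us go through the same ground with the structures and the calculation. To fix the names, partner A is `C[CH:1]=O`, which bears C1 and H1, and partner B is `N[C:6](=[O:3])O`, which bears O3 and C6. Written with its labels, the reaction is `C[CH:1]=O.N[C:6](O)=[O:3]>>C[C:1](=O)[O:3][C@H:6](N)O`. Reading it off the drawing, C1-H1 breaks, H1-C6 forms and C1-O3 forms. The C6-O3 bond drops to a single bond. The methyl group and the carbonyl oxygen on C1 stay where they are, and so do the amino and hydroxyl groups on C6. The atoms C1, H1, C6 and O3 make up a ring of four atoms at the transition state.

The travelling hydrogen is the natural place to begin. On the side that it leaves, the optimised structures have C1-H1 at 1.12 Å at the reactant end of the path and C1-H1 at 1.41 Å at the transition state. The forecast of 1.38 Å for C1-H1 came out 0.03 Å too short, which counts as a hit. On the side where it arrives, the saddle point shows H1-C6 at 1.47 Å, and the finished bond is H1-C6 at 1.11 Å at the product end of the path. For this second distance, the blind forecast of 1.40 Å for H1-C6 at the transition state came out 0.07 Å too short, which counts as a hit. The oxygen bridge completes the ring, with C1-O3 at 1.61 Å and C1-O3 at 1.34 Å at the product end of the path.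

Lengths tell where the atoms are; how far the bonding has changed is a separate question. A word on definitions belongs here: the charges are IAO charges and the bond orders are of Wiberg's kind, in the IAO basis, at B3LYP-D3(BJ)/def2-SVP. By that count, C1-H1 has made 54% of its change in bond order at the transition state, and H1-C6 has made 41% of its change in bond order. For the oxygen bridge, C1-O3 has made 54% of its change in bond order. Over the ring as a whole, on average the three forming and breaking bonds stand at 50% of their change in bond order. As for the course of events, along the path the bonds change in one stage. Regarding the place of the saddle point on the path, the blind forecast that the transition state would be central holds: the saddle point is central.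

What remains is the height of the climb, and that needs a convention, which I state once: barriers are counted from the complex of the two partners; unless something else is named they are given in electronic energy, in the gas phase, at M06-2X/def2-TZVP//B3LYP-D3(BJ)/def2-SVP. It helps to ask what each molecule must pay to reach its shape at the saddle point. In the calculation, the 33.4 kcal/mol of electronic energy to distort partner A, the 23.8 kcal/mol of electronic energy to distort partner B and the electronic interaction energy of -4.6 kcal/mol between them add up to the barrier of 52.6 kcal/mol in electronic energy above the separated molecules at B3LYP-D3(BJ)/def2-SVP in the gas phase. Between the two ends of the path lies a 6.4 kcal/mol reaction energy in electronic energy between the minima at the two ends of the path at M06-2X/def2-TZVP//B3LYP-D3(BJ)/def2-SVP in the gas phase. Counted from the complex, the climb comes out as a 63.7 kcal/mol barrier in electronic energy above the complex of the two partners at M06-2X/def2-TZVP//B3LYP-D3(BJ)/def2-SVP in the gas phase. The blind forecast of 48.0 kcal/mol for the barrier in electronic energy above the complex of the two partners at M06-2X/def2-TZVP//B3LYP-D3(BJ)/def2-SVP in the gas phase came out 15.7 kcal/mol too low.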